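Start with what is drawn. The reactant `N/[C:5]([N:9]=[CH2:2])=[N:1]/[CH:3](N)N` is an open chain. C3 carries two amino groups, the hydrogen H3 and the nitrogen N1. N1 is double-bonded to C5, which bears one amino group and the nitrogen N9. N9 in turn is double-bonded to the terminal methylene carbon C2. In the product `N[C:3](N)=[N:1][C:5](=[NH2+])[NH:9][CH2-:2]` the former H3 sits on N9, C2 is drawn as a carbanion, and the amino nitrogen on C5 is drawn as an iminium. So C3-H3 breaks and N9-H3 forms. C3-N1 rises to a double bond, C5-N1 drops to a single bond, and C2-N9 drops to a single bond. The atoms C3, N1, C5, N9 and H3 make up a five-membered ring at the transition state, and C2 lies outside it.

What would one expect from these drawings alone? The forecaster reasoned that a product with separated charges should lie high above the neutral reactant when nothing surrounds it to steady the charges. From that it inferred that the transition state would come late and that the barrier would be costly. The forecaster argued that a five-membered ring would force the hydrogen to travel along a bent line between carbon and nitrogen. It also thought that C3 should give up a proton unwillingly, with its two amino neighbours, and that only the new conjugation at C3 would pay back part of the cost. The forecaster expected a single stage with one transition state. It expected C3-H3 to change before N9-H3.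

Now along the path. On conventions, barriers are counted from the minimum at the reactant end of the path; unless something else is named they are given in electronic energy, in the gas phase, at B3LYP-D3(BJ)/def2-SVP; and the bond orders are of Wiberg's kind, in the IAO basis. The place to look is the hydrogen H3 between its two partners at the top of the climb: 57% into the stretch of the path in which the bonds change, the electronic energy at B3LYP-D3(BJ)/def2-SVP in the gas phase stands at 37.1 kcal/mol above the minimum at the reactant end of the path; N9-H3 is 1.21 Å long (bond order 0.56), C3-H3 is 1.56 Å long (0.29). The calculation puts the top at a barrier in electronic energy above the minimum at the reactant end of the path at B3LYP-D3(BJ)/def2-SVP in the gas phase that comes to 37.1 kcal/mol. On the same geometries, the second method returns a barrier in electronic energy above the minimum at the reactant end of the path at ωB97M-V/def2-TZVP//B3LYP-D3(BJ)/def2-SVP in the gas phase that comes to 49.8 kcal/mol. Concerning the height, the blind forecast of 48.0 kcal/mol for the barrier in electronic energy above the minimum at the reactant end of the path at B3LYP-D3(BJ)/def2-SVP in the gas phase came out 10.9 kcal/mol too high.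

Where along the bond changes does this top lie? The blind forecast that the transition state would be late holds: judged by how far the bond changes have come, the transition state is late.

Next comes the sequence of the two bonds to H3. At the saddle point itself, at the transition state, C3-H3 and N9-H3 are about equally far along. Along the whole stretch, C3-H3 is half changed at 49% of the stretch of the path in which the bonds change, and N9-H3 is half changed at 51% of that stretch. On which of the two moves first, the blind forecast that C3-H3 would change before N9-H3 along the path stays open: the calculation does not settle it.

As for the number of stages, the forecast that the path would run in one stage holds: the path has a single stage.

What remains is the product end, where the thing to check is where H3 has settled and what energy the charge-separated chain keeps: 99% into the stretch of the path in which the bonds change, the electronic energy at B3LYP-D3(BJ)/def2-SVP in the gas phase stands at 30.9 kcal/mol above the minimum at the reactant end of the path; N9-H3 is 1.04 Å long (bond order 0.83), C3-H3 is 2.09 Å long (0.04).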